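In `O=C1CC[N+:7](=[CH2:2])[N-:6]1` and `C[C:3]#[C:8]c1ccccc1F` I have two bonds to make, one from C2 and one from N6, and each has to end on C3 or C8. Nothing is drawn as breaking outright. C2-N7 drops to a single bond. C3-C8 drops to a double bond. The formal charges on N7 and N6 are gone in the drawn product. C3 carries the methyl group. C8 carries the fluorophenyl ring. The two ends of the triple bond are different. That gives me two ways to pair them.

On path 2, C2-C8 and N6-C3 form, and the product is `C[C:3]1=[C:8](c2ccccc2F)[CH2:2][N:7]2CCC(=O)[N:6]12`. There the aryl carbon C8 is bonded to C2, and the methyl carbon C3 to N6. On path 1, C2-C3 and N6-C8 form, and the product is `C[C:3]1=[C:8](c2ccccc2F)[N:6]2C(=O)CC[N:7]2[CH2:2]1`. There the pairing is crossed: C3 is bonded to C2, and C8 to N6. Each path closes a new ring holding C2, N7, N6, C3 and C8.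

Three things are open. How far have the forming bonds come at each transition state? How high is each barrier? Which product lies lower in energy?

I take path 2 now. I go to its saddle point and read off the two forming bonds. The calculation finds lengths of 2.17 Å for C2-C8 and 2.28 Å for N6-C3 at the transition state of path 2. How far have they come in bond order? I need a yardstick for that: the bond orders are of Wiberg's kind, in the IAO basis, at B3LYP-D3(BJ)/def2-SVP. On average the two forming bonds stand at 29% of their change in bond order at the transition state of path 2.

Now path 1, with the other pairing. The optimised structure has lengths of 2.09 Å for C2-C3 and 2.54 Å for N6-C8 at the transition state of path 1. Again I ask how far the pair has come. On average the two forming bonds stand at 27% of their change in bond order.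

Both paths start from the same two molecules. Now the heights. The level is ωB97M-V/def2-TZVP//B3LYP-D3(BJ)/def2-SVP in the gas phase, the energies are given in electronic energy and a barrier is counted from the separated molecules, unless something else is named. Setting the barriers side by side, going from path 1 to path 2 lowers the barrier in electronic energy above the separated molecules at ωB97M-V/def2-TZVP//B3LYP-D3(BJ)/def2-SVP in the gas phase by 1.3 kcal/mol, from 9.6 kcal/mol to 8.3 kcal/mol. At ωB97M-V/def2-TZVP, path 2 is favoured over path 1, of the paths computed.

Where do the two transition states differ? I go one question at a time. I begin with the two sides of the reaction. The reaction energy in electronic energy between the separate, relaxed molecules of the two sides at ωB97M-V/def2-TZVP//B3LYP-D3(BJ)/def2-SVP in the gas phase on path 1, -56.5 kcal/mol, is higher than that on path 2, -59.2 kcal/mol. Then how far the forming bonds have come. The mean share of their change in bond order that the two forming bonds have made at the transition state of path 1, 27%, and that at the transition state of path 2, 29%, are about the same. Then how evenly each pair moves. The synchronicity at the transition state of path 1, 0.57, is smaller than that at the transition state of path 2, 0.82. Which bond has come further on path 1? C2-C3 is further along than N6-C8 at the transition state of path 1. And where on the path does each saddle point sit? The transition state is early in both paths.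

The verdict above belongs to one level of theory. The levels tried do not all name the same path. I look at the barriers once more, at the level that made the geometries. The barrier in electronic energy above the separated molecules at B3LYP-D3(BJ)/def2-SVP in the gas phase on path 1, 3.2 kcal/mol, and that on path 2, 3.6 kcal/mol, are about the same.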